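How high is the barrier when the ring of this diamide moves out of its starting shape? The compound in question is this one: `c12CCN(Cc1sc(C(=O)[NH:1][C@@H:8]1[CH2:9][C@@H:7]([C:6](C)=O)[CH2:2][CH2:4][C@@H:5]1[NH:3]C(=O)c1[nH]c3c(c1)cc(Cl)cc3)n2)C`. The motion is a cyclohexane ring passing out of its chair. The atoms that move are C7-C2-C4-C5-C8-C9, which together make up the whole carbocycle, with C9 bonded back to C7. Behind structures and energies stands a neural network potential, OrbMol v2. The drawing places the substituents plainly. C5 and C8 are bonded ring neighbours, and each carries an amide nitrogen. N3 leads through a carbonyl group to a chloroindole, while N1 leads through a carbonyl group to a thiazole that shares an edge with a ring holding a methylated nitrogen. C7 carries an acetyl group, attached through C6. These arms lie outside the moving set of atoms, and nothing forms or breaks along the path, which leaves a change in shape alone. C6 on C7 is equatorial, N3 on C5 is equatorial and N1 on C8 is axial in the starting chair. The path starts from this chair, which need not be the lower one. From the chair the ring passes to a twist-boat.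

The forecaster began from the parent cyclohexane and its barrier, then asked what the substituents would change. The axial nitrogen on C8 seemed to pay a penalty against its syn-axial hydrogens, and leaving the chair would ease that, so the end form was judged somewhat less costly than in the plain ring. The adjacent amides looked decisive, for in the gas phase the hydrogen on each nitrogen could reach toward the other amide's carbonyl, and the start probably held such a contact. At the crest that contact was thought to be strained, offsetting part of the relief, whereas a twist-boat could keep a workable gauche angle between N1 and N3. The acetyl on C7 was judged small enough to settle pseudo-equatorially at little cost, and the thiazole and chloroindole arms too distant to act except through dispersion contacts. The forecaster therefore settled on a barrier a little under the parent value and an end form a little under the parent's as well.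

The calculation puts figures against both of those claims. Barriers count from the starting form, in gas-phase electronic energy. The path crosses an 11.0 kcal/mol barrier. The path started from a single initial conformer. The forecast of 10.0 kcal/mol for the barrier proved 1.0 kcal/mol too low. The second minimum sits 4.9 kcal/mol above the first. The guess for end minus start, 4.5 kcal/mol, lay 0.4 kcal/mol too low. The total pucker of the ring moves from 0.56 Å through 0.56 Å at the transition state to 0.77 Å. The potential imitates ωB97M-V/def2-TZVPD. The same path carries a return barrier of 6.1 kcal/mol. The step ends short of the opposite chair, which was not computed.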